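Take the step `CC(=O)/[CH:3]=[N+:2](/C)[O-:7].c1coc([C:1]#[CH:9])n1>>CC(=O)[C@@H:3]1[N:2](C)[O:7][C:1](c2ncco2)=[CH:9]1` and begin with what sits on the reacting atoms. What do you see on the first partner? C3 carries an acetyl group and one hydrogen, N2 carries a methyl group and the formal positive charge, and O7 carries the formal negative charge. On the second partner, C1 carries an oxazole ring through the ring carbon between oxygen and nitrogen, and C9 carries one hydrogen.

Now compare the two sides of the arrow. C3-C9 forms and O7-C1 forms, which closes a five-membered ring. C3-N2 drops to a single bond, and C9-C1 stands as a double bond in the product.

The step drawn here, read from left to right, is a 1,3-dipolar cycloaddition of a nitrone to an alkyne.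

What might you forecast from the drawing alone? The forecaster reasoned that the acetyl group draws electron density from the dipole and makes C3 more electrophilic. The oxazole ring should be mildly withdrawing as well. Both partners would then be somewhat electron-poor, and the frontier-orbital match should be only moderate. The forecaster thought that the barrier would reflect mainly the distortion needed to bend the alkyne and pyramidalise C3.

And the energy of the whole step? The forecaster reasoned that two new sigma bonds would replace one pi bond of the alkyne and the pi component of the nitrone. An alkyne should be a high-energy partner, so the step should run strongly downhill. The lost conjugation of the acetyl group should temper that slightly.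

Before any number, fix the convention: unless the sentence names something else, read every energy as electronic energy at ωB97M-V/def2-TZVP on geometries from B3LYP-D3(BJ)/def2-SVP in the gas phase and every barrier as measured from the separated molecules. How high is the barrier, then? The calculation gives a barrier of 10.7 kcal/mol at ωB97M-V/def2-TZVP//B3LYP-D3(BJ)/def2-SVP in the gas phase, in electronic energy, above the separated molecules. The blind forecast of 17.0 kcal/mol for the barrier in electronic energy above the separated molecules at ωB97M-V/def2-TZVP//B3LYP-D3(BJ)/def2-SVP in the gas phase proved 6.3 kcal/mol too high.

Does the count have to start at the separated molecules? You can also start it at the complex, and then you have a barrier of 18.5 kcal/mol at ωB97M-V/def2-TZVP//B3LYP-D3(BJ)/def2-SVP in the gas phase, in electronic energy, above the complex of the two partners. How far apart do the two zeros lie? Counted from the complex of the two partners the barrier in electronic energy at B3LYP-D3(BJ)/def2-SVP in the gas phase is 10.6 kcal/mol higher than counted from the separated molecules. Keep basis-set superposition in mind: with a double-zeta basis, partners that sit close use each other's basis functions, so the complex and the saddle point both come out a few kcal/mol too low relative to the separated molecules.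

Now keep the structures and change the method. Keeping the structures of the saddle point and of the minima on both sides as B3LYP-D3(BJ)/def2-SVP gave them, the barrier in electronic energy above the separated molecules in the gas phase is 6.7 kcal/mol at B3LYP-D3(BJ)/def2-SVP, 11.0 kcal/mol at B3LYP-D3(BJ)/def2-TZVP, 12.4 kcal/mol at M06-2X/def2-TZVP and 10.7 kcal/mol at ωB97M-V/def2-TZVP. What does each change amount to? Taking the basis set alone, from B3LYP-D3(BJ)/def2-SVP to B3LYP-D3(BJ)/def2-TZVP//B3LYP-D3(BJ)/def2-SVP the barrier, counted from the separated molecules, rises by 4.3 kcal/mol; both barriers are in electronic energy in the gas phase. Next, from B3LYP-D3(BJ)/def2-SVP to M06-2X/def2-TZVP//B3LYP-D3(BJ)/def2-SVP the barrier, counted from the separated molecules, rises by 5.7 kcal/mol; both barriers are in electronic energy in the gas phase.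

What about a surrounding medium? At B3LYP-D3(BJ)/def2-SVP, in electronic energy, a conductor-like polarizable continuum model of acetonitrile in place of the gas phase raises the barrier, counted from the separated molecules, by 3.0 kcal/mol, and at B3LYP-D3(BJ)/def2-SVP, in electronic energy, the SMD (solvation model based on density) continuum model of acetonitrile in place of the gas phase raises the barrier, counted from the separated molecules, by 2.5 kcal/mol. Turning to the second solvent, at B3LYP-D3(BJ)/def2-SVP, in electronic energy, a conductor-like polarizable continuum model of toluene in place of the gas phase raises the barrier, counted from the separated molecules, by 1.7 kcal/mol, and at B3LYP-D3(BJ)/def2-SVP, in electronic energy, the SMD (solvation model based on density) continuum model of toluene in place of the gas phase raises the barrier, counted from the separated molecules, by 1.8 kcal/mol.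

Where does the step lead? The separated sides differ by a -51.9 kcal/mol reaction energy at ωB97M-V/def2-TZVP//B3LYP-D3(BJ)/def2-SVP in the gas phase, in electronic energy, between the separate, relaxed molecules of the two sides. The path itself has a -44.1 kcal/mol reaction energy at ωB97M-V/def2-TZVP//B3LYP-D3(BJ)/def2-SVP in the gas phase, in electronic energy, between the minima at the two ends of the path. Its geometry method gives a -37.7 kcal/mol reaction energy at B3LYP-D3(BJ)/def2-SVP in the gas phase, in electronic energy, between the minima at the two ends of the path. The blind forecast of -40.0 kcal/mol for the reaction energy in electronic energy between the separate, relaxed molecules of the two sides at ωB97M-V/def2-TZVP//B3LYP-D3(BJ)/def2-SVP in the gas phase proved 11.9 kcal/mol too high.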